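What could the forecaster see, and what not? It saw the structures, the bonds that change, the level, the medium and what was asked. No number of the calculation reached it. Any sceptical reader has to begin at the same place, with the drawing: `O=c1o[cH:5][cH:4][cH:9][cH:3]1.CC[C:7](C(=O)OC)=[CH2:8]>>CC[C@@:7]1(C(=O)OC)[C@H:3]2C(=O)O[C@H:5]([CH:4]=[CH:9]2)[CH2:8]1`. As drawn, from left to right, this step is a Diels-Alder reaction of a 2-pyrone with an alkene. Partner A is `O=c1[cH:3][cH:9][cH:4][cH:5]o1`, which bears C3, C4, C5 and C9, and partner B is `[CH2:8]=[C:7](CC)C(=O)OC`, which bears C7 and C8. In the ring, C3 stands beside the carbonyl carbon and C5 beside the ring oxygen. C7 carries the ethyl and ester groups, and C8 is a methylene end. Two bonds must form, C3-C7 and C5-C8.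

What should these structures do? The forecaster reasoned that the ring oxygen would donate electron density and make C5 the electron-rich terminus, but was mistaken: that donation enriches the far terminus, C3, rather than C5. It reasoned that the ester group would withdraw density from the double bond and leave C8 as the electrophilic end. The forecaster concluded that the strongest early interaction should lie between C5 and C8. It expected C3-C7 to stay long because that bond joins two substituted carbons and must build a quaternary centre. The forecaster judged that the ethyl group on C7 would push the barrier up; it reasoned that losing the stabilisation of the ring would also cost energy. The forecaster concluded that the transition state should be central because one bond would be nearly made while the other would have hardly begun.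

What has to be known first is the height of the climb. Barriers are counted from the complex of the two partners; unless something else is named they are given in electronic energy, in the gas phase, at ωB97M-V/def2-TZVP//B3LYP-D3(BJ)/def2-SVP. The two partners have to pass a 23.0 kcal/mol barrier in electronic energy above the complex of the two partners at ωB97M-V/def2-TZVP//B3LYP-D3(BJ)/def2-SVP in the gas phase. The blind forecast of 23.0 kcal/mol for the barrier in electronic energy above the complex of the two partners at ωB97M-V/def2-TZVP//B3LYP-D3(BJ)/def2-SVP in the gas phase came out exactly right, which counts as a hit.

And how do the two ends of the path compare? The calculation arrives at a reaction energy of -24.0 kcal/mol in electronic energy between the minima at the two ends of the path at ωB97M-V/def2-TZVP//B3LYP-D3(BJ)/def2-SVP in the gas phase. What shape does the path take between them? The path runs in one stage.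

A barrier says nothing yet about the geometry of the saddle point, so each forming bond has to be checked in turn. How long is C3-C7 once it is made? The path ends with C3-C7 measuring 1.58 Å at the product end of the path. The optimised structure of the saddle point has C3-C7 measuring 2.52 Å at the transition state. The forecast of 2.65 Å for C3-C7 came out 0.13 Å too long, which counts as a hit.

The same question goes to C5-C8, the bond between the ring carbon beside the oxygen and the methylene end. Its product value is C5-C8 measuring 1.54 Å at the product end of the path. The saddle point itself has C5-C8 measuring 1.98 Å at the transition state. The forecast of 2.08 Å for C5-C8 came out 0.10 Å too long, which counts as a hit.

Distances still leave a question open: how much of each bond exists at that point? The bond orders are of Wiberg's kind, in the IAO basis and the charges are IAO charges, at B3LYP-D3(BJ)/def2-SVP. The bond order of C5-C8 at the transition state, 0.50, is larger than that of C3-C7, 0.24. Counted as progress, C3-C7 has covered 26% of the way to its product bond order at the transition state, and C5-C8 has covered 51% of the way to its product bond order. The two forming bonds have made 38% of their change in bond order on average.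

What of the bonds inside the partners? Partner A shows a C9-C4 bond order of 1.48, a C3-C9 bond order of 1.40 and a C4-C5 bond order of 1.29. Partner B shows a C7-C8 bond order of 1.38.

Where on the path, then, does the saddle point stand? The blind forecast that the transition state would be central does not hold: the saddle point is early.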